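`C[C:2]1([CH3:4])[C:1](=O)[C@@:8]1(C)N`

I begin at C4-C2. It joins a methyl carbon to a ring carbon in `CC1(C)C(=O)[C@@]1(C)N`, and it is a bond that the opening step breaks. I want the whole molecule with labels in front of me: `C[C:2]1([CH3:4])[C:1](=[O:9])[C@@:8]1(C)N`. I see a three-membered ring made of carbons only. Its members are C2, C1 and C8. C2 carries two methyl groups, and one of them is C4. C1 is the carbonyl carbon, double-bonded to O9. C8 carries a methyl group and an amino group.

What changes here? In step 1 C4-C1 forms and C4-C2 and C1-C8 break. I commit to that and draw the result. The methyl carbon C4 sits on C2 in the reactant and on C1 in the product. The ring bond C1-C8 breaks, and the three-membered ring is open. C2 and C8 have each given up one bond. C2-C8 rises to a double bond. The product is `CC(=O)/C(C)=C(\C)N`, with labels `C/[C:2]([C:1](=[O:9])[CH3:4])=[C:8](/C)N`. I read it off. It is an open chain. C1, with O9 and C4 on it, is an acetyl group on C2. C2 is double-bonded to C8 and keeps one methyl group. C8 keeps its methyl group and its amino group.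

Now the saddle point between these two drawings. The reacting atoms form a ring of four atoms there. How far apart are the atoms? The optimised geometry has C4-C2 at 2.19 Å and C1-C8 at 1.60 Å and C4-C1 at 1.75 Å at the saddle point of step 1. Beside the distances I want a measure of bonding, and I fix its meaning: bond orders are Wiberg bond orders in the IAO basis and charges are IAO charges, at B3LYP-D3(BJ)/def2-SVP on the data set's geometries. For the methyl carbon and its two partners the calculation finds a bond order of 0.30 for C4-C2 at the saddle point of step 1 and a bond order of 0.60 for C4-C1. For the two ring bonds I read a bond order of 0.75 for C1-C8 and a bond order of 0.98 for C2-C8.

How high does this saddle point stand? The conventions come in front of any energy. All energies here are electronic energies, without zero-point or thermal corrections, at B3LYP-D3/TZVP in the gas phase; a barrier counts from the molecule before its step, optimised on its own. Bond orders and charges are ours, at B3LYP-D3(BJ)/def2-SVP on the RGD1 data set's geometries; the energies, at B3LYP-D3/TZVP, are the set's own; it tied each saddle point to its reaction by a trained classifier and reports no path followed from any of them at a DFT level. The data set lists step 1 in the opposite direction: there the side told here as the reactant is listed as the product, and the barrier told here is counted from the data set's own energies of the saddle point and of that side. The computed climb comes out as a barrier of 69.9 kcal/mol for step 1. The two sides differ by a reaction energy of -36.9 kcal/mol for step 1. The way back has a reverse barrier of 106.9 kcal/mol for step 1. That step is told. I move on.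

An atom keeps its label through the whole chain. Among like atoms of a molecule, which one carries a label on is our convention, no finding.

Now the second step. I look at the open chain `C/[C:2]([C:1](=[O:9])[CH3:4])=[C:8](/C)N`. O9 is the carbonyl oxygen on C1. C1 is bonded to C2. C2 is double-bonded to C8, the carbon with the amino group. That is a row of four atoms: O9, C1, C2, C8. Which pair gets joined? In step 2 C8-O9 forms. Joining the two outer atoms of that row closes a four-membered ring. The product is `CC1=C(C)C(C)(N)O1`, with labels `C[C:2]1=[C:1]([CH3:4])[O:9][C:8]1(C)N`. I read it off. The ring is made of one oxygen and three carbons. C8-O9 is the new bond. C1-O9 drops to a single bond. C1-C2 rises to a double bond. C2-C8 drops to a single bond. C8 has four single bonds in this drawing: one to O9, one to C2, one to its methyl group, one to its amino group. C1 carries the methyl carbon C4, and C2 carries a methyl group too.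

At the saddle point the reacting atoms form a ring of four atoms. How much of the new bond is there? The computed structure shows a C8-O9 distance of 2.10 Å at the saddle point of step 2 and a bond order of 0.32 for C8-O9. Around the other three sides of the ring I find a bond order of 1.31 for C1-O9, a bond order of 1.52 for C1-C2 and a bond order of 1.04 for C2-C8. The climb comes out as a barrier of 33.2 kcal/mol for step 2. The two sides differ by a reaction energy of 26.2 kcal/mol for step 2. The way back has a reverse barrier of 7.0 kcal/mol for step 2.

Both steps are told, each on its own. What lies between the still pictures of a step? I leave that as a question. Next I want the heights on one common scale, and I say what that scale is worth.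

Each step is an entry of its own in the data set; we have joined them: one entry's product is the next entry's reactant, and its energies in the two entries agree within 0.05 kcal/mol. Whether a molecule would take this road, the numbers do not say.

I build one height by hand to see how it is made: the product of step 1 lies 36.9 kcal/mol below the starting molecule; step 2's barrier is 33.2 kcal/mol; so its saddle point lies 3.7 kcal/mol below the starting molecule. Where is the top? In the calculation, the highest point of this chain is the saddle point of step 1, 69.9 kcal/mol above the starting molecule. Where does the last structure stand? By the computed energies, this chain ends 10.7 kcal/mol below the starting molecule. One question is left, and the energies speak to it: step 1 has the largest barrier, 69.9 kcal/mol, which is also the largest rise to any later saddle point: judged by electronic energy, it is the slowest step of this chain.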